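Here is your molecule: `Fc1c[c:8]([F:6])[c:1](-[c:4]2[c:2]([Cl:3])nc3ncnn3[c:5]2[NH:10]c2ccccc2)[c:9]([F:7])c1`. Behind coordinates and energies stands OrbMol v2, which is a neural network potential. Begin at the far end, with the unsubstituted phenyl ring. It hangs on a nitrogen that carries H10, and that nitrogen sits on C5 of a six-membered ring. Walk around that ring and you find C4 beside C5, then C2 beside C4, with Cl3 on C2. The same ring shares an edge with a five-membered ring holding three nitrogens. Now step off C4 along the bond C1-C4 and you reach a benzene ring with three fluorines: F6 on C8, F7 on C9, and the third opposite C1. There is your moving part. What happens here is the passage of two joined aromatic rings through one plane. Next to the axis, C2 bears a chlorine, C5 bears a nitrogen substituent, C9 bears a fluorine and C8 bears a fluorine. Which neighbours meet as you turn the bond? In the flat form C9 lines up with C5, and C8 with C2. One ring is symmetric about the axis in the drawing, so a turn in the opposite sense brings equivalent atoms together; it was not computed. The drawing leaves you the rest to ask. How far do the rings turn? The angle between the two ring planes goes from about 70° at the start to 8° in the transition structure and to about 70° at the end. The torsion angle C9-C1-C4-C2 measures 170° at the transition state. What does the axis do along the way? At the start C1-C4 is 1.48 Å, at the transition state 1.49 Å, at the end 1.48 Å. And the angle at C1? At the start the angle C8-C1-C4 is 122°, at the transition state 127°, at the end 123°. The potential was built to copy ωB97M-V in def2-TZVPD. How tight do the passing atoms get? Where C9 passes C5, F7···H10 closes to 2.03 Å at the saddle. At the transition state, where C8 meets C2, F6···Cl3 is down to 2.62 Å. What does the passage cost you? Values are gas-phase electronic energy, measured from the starting form. The turn runs through a saddle point 36.7 kcal/mol above the start. One initial conformer stands behind the barrier. And where do you finish? The end minus the start is 0.1 kcal/mol, too little to call one the lower.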